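Which bonds have to change to carry `CC(C)[C:7](=[O:8])[CH:5]=[C:4]=[O:1].C1C[C:3](=[O:10])C1>>CC(C)[C:7]1=[CH:5][C:4](=[O:1])[O:10][C:3]2(CCC2)[O:8]1` from left to right?

Two bonds have to be made, O8-C3 and C4-O10, and no bond has to be broken outright. The step drawn here, read from left to right, is a [4+2] cycloaddition of an alpha-oxoketene with a carbonyl compound to a 1,3-dioxin-4-one.

Start with the left side. The first molecule is an open chain: C4 is double-bonded to both O1 and C5, C5 bears one hydrogen and a single bond to C7, and C7 is a ketone carbon, double-bonded to O8 and carrying an isopropyl group. The second molecule is cyclobutanone, a four-membered ring of one carbonyl carbon and three methylene carbons. Its carbonyl carbon is C3, double-bonded to O10.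

On the right stands one molecule with two rings, a six-membered ring and a four-membered ring that share a single carbon. That shared carbon is C3, which now carries O8 and O10, each by a single bond, beside its two ring methylene carbons. C3-O10 drops to a single bond, O8-C7 drops to a single bond, and C5-C4 drops to a single bond as well. C7-C5 rises to a double bond. C4 ends as a carbonyl carbon, double-bonded to O1 and singly bonded to C5 and O10.

All energies are electronic energies in the gas phase; both levels are run on one set of geometries, from B3LYP-D3(BJ)/def2-SVP; each reaction energy is taken between the separate, relaxed molecules of the two sides. This step's reaction energy is -30.9 kcal/mol at B3LYP-D3(BJ)/def2-SVP and -22.8 kcal/mol at B3LYP-D3(BJ)/def2-TZVP; that is a shift of +8.1 kcal/mol. For this class (473 counted steps), the same change of level shifts the reaction energy by +7.6 kcal/mol in the median, by +6.4 kcal/mol to +9.2 kcal/mol in eight of ten; this step is among those counted and lies inside that span. For a further step in this class, the estimate of the reaction energy at B3LYP-D3(BJ)/def2-TZVP is the value at B3LYP-D3(BJ)/def2-SVP plus 7.6 kcal/mol; the margin is 1.6 kcal/mol (how far the span above reaches from its median); that margin is on the change of level alone. This step by the rule: -30.9 kcal/mol plus 7.6 kcal/mol comes to -23.3 kcal/mol; at B3LYP-D3(BJ)/def2-TZVP the calculation gives -22.8 kcal/mol, 0.5 kcal/mol away, inside the margin. On the same geometries the more reliable ωB97M-V/def2-TZVP gives this step a reaction energy of -30.4 kcal/mol.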